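`C[C:11]#[N:3].O=[C:6]=[CH:12][CH3:10]>>C/[C:11](=[N:3]/[H])[CH:12]1[C:6](=O)[CH2:10]1` is the first reaction, and `C/[CH:8]=[CH:2]/N.N[CH:14]=[O:7]>>C[C@H:8]1[O:7][C@@H:14](N)[C@@H:2]1N` is the second reaction.

When a nitrile meets methylketene and a cyclopropanone closes, and when an enamine meets formamide and a four-membered ring with oxygen in it closes, how do the two barriers stand to each other in electronic energy, and how in free energy?

The first reaction starts from acetonitrile and methylketene. Acetonitrile is a chain of two carbons and a nitrogen: a methyl group sits on C11, and C11 is joined to N3 by a triple bond. Methylketene is a chain of three carbons with an oxygen at one end. C6 carries that oxygen as a carbonyl and is doubly bonded to C12 on its other side, which gives the two adjacent double bonds of a ketene. C12 bears one hydrogen and a methyl group, whose carbon is C10. One of the three hydrogens on C10 is named H10.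

Three bonds form in this reaction. C11-C12 forms between the nitrile carbon and the middle carbon of the ketene. C6-C10 forms between the carbonyl carbon and the methyl carbon, and it closes a ring. N3-H10 forms between the nitrile nitrogen and the hydrogen that leaves C10. One bond breaks, and that is C10-H10. C11-N3 is a triple bond in the nitrile and a double bond in the product. C6-C12 drops to a single bond. The reacting atoms form a ring of six atoms at the transition state.

The methyl group of acetonitrile stays as it is. All three carbons of the ketene take part, and the oxygen on C6 keeps its double bond.

The product is a single molecule with a three-membered ring of C6, C10 and C12, a cyclopropanone. C12 now carries what was the nitrile: C11 with its methyl group, doubly bonded to N3. N3 bears the former H10, so the nitrile has become an imine. The count of bonds to hydrogen stays at seven. Three on the nitrile's methyl group and four on the ketene stand at the start. Three on that methyl group, one on N3, one on C12 and two on C10 stand at the end.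

The second reaction starts from an enamine and formamide. The enamine is a chain of three carbons with a nitrogen at one end, and its double bond joins C2 and C8. C8 bears a methyl group and one hydrogen, and C2 bears an amino group and one hydrogen. Formamide is a one-carbon amide: C14 bears an amino group and one hydrogen and is doubly bonded to O7.

Two bonds form in this reaction. C2-C14 forms between the two carbons that bear amino groups. C8-O7 forms between the carbon with the methyl group and the carbonyl oxygen of formamide. C2-C8 drops to a single bond, and C14-O7 drops to a single bond. No drawn bond breaks, and every hydrogen stays on the atom that held it. The reacting atoms form a ring of four atoms at the transition state.

The product is again a single molecule, an oxetane, with C2, C14, O7 and C8 in that order around its four-membered ring. The methyl group on C8 and both amino groups stand among none of the bonds that change. O7 is now a ring oxygen with a single bond to each of two carbons, and the carbonyl of formamide is gone. All three ring carbons are stereocentres as drawn. The count of bonds to hydrogen is ten at the start, seven on the enamine and three on formamide, and ten at the end.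

Laid next to each other, the drawings have several things in common. Two neutral molecules become one, a small ring appears, and seven heavy atoms go in. Those atoms are five carbons, a nitrogen and an oxygen in the first reaction, and four carbons, two nitrogens and an oxygen in the second reaction. The first reaction keeps its carbonyl and builds a ring of carbon alone, with one new carbon-carbon bond in the ring and the other outside it. The second reaction gives up its carbonyl and builds a ring that holds oxygen, with both new bonds in the ring. The first reaction moves one hydrogen from carbon to nitrogen, and the second reaction moves none.

Side by side, one or more of the bonds that form or break in the first reaction end at a hydrogen atom, in the second reaction none does; both start from two molecules and end as one; the two are paired because their electronic barriers lie within 5.0 kcal/mol, their heavy atoms within three, they share no molecule and are not of one class.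

Each barrier is counted from the separated molecules; all stand at ωB97M-V/def2-TZVP on geometries from B3LYP-D3(BJ)/def2-SVP in the gas phase. A frequency calculation at B3LYP-D3(BJ)/def2-SVP gives the zero-point and thermal terms; the temperature is 298.15 K.

The barrier of the first reaction, kind by kind, in kcal/mol: 63.1 (electronic energy), 61.8 (with zero-point energy), 60.7 (enthalpy), 73.1 (free energy, harmonic, 1 atm), 71.3 (free energy, low modes after Grimme, 1 M).

The barrier of the second reaction, kind by kind, in kcal/mol: 62.4 (electronic energy), 63.0 (with zero-point energy), 62.2 (enthalpy), 74.8 (free energy, harmonic, 1 atm), 73.2 (free energy, low modes after Grimme, 1 M).

Each drawing has two species on the left of its arrow and one on the right.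

Moving the standard state from 1 atm to 1 M lowers both free-energy barriers by 1.9 kcal/mol at 298.15 K (RT ln 24.46): in each reaction two molecules become one saddle point. Apart from the standard state, the last step moves the first reaction's barrier by +0.1 and the second's by +0.3 kcal/mol: the low modes' treatment after Grimme.

In electronic energy the two barriers lie within 1.0 kcal/mol of each other; in free energy (low modes after Grimme, 1 M) the second reaction's is the higher by 1.9 kcal/mol.

Step by step, the first reaction's barrier less the second's changes by -1.9 with zero-point energy, by -0.3 on the way to enthalpy, by -0.2 on the way to free energy and by -0.2 kcal/mol in the last step: together -2.6 kcal/mol, from +0.7 kcal/mol in electronic energy to -1.9 kcal/mol in free energy (low modes after Grimme, 1 M); a plus raises the first reaction's barrier against the second's.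

No other step moves the gap as far as zero-point energy does; that step leads in 57 of every 100 pairs of this kind (a hydrogen at the changing bonds in one reaction alone; both from two molecules to one) drawn as this one is, computed alike, in which one step leads at all.

With zero-point energy the first reaction's barrier changes by -1.3 and the second reaction's by +0.6 kcal/mol: the lower step, by 1.9 kcal/mol, is the first reaction's.

The bond C10-H10 sits in the methyl group of the ketene, on the carbon next to C12.

Counted off both reactions, above 2,500 cm-1 the first reaction has seven modes in the two separate molecules and six at the saddle point, the second ten and ten; in both the first count equals the number of bonds to hydrogen atoms; the first reaction has one such mode fewer at its saddle point and one bond to hydrogen that breaks, C10-H10; the second reaction has none fewer and none that breaks.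

Sorted into stretches of bonds to hydrogen and everything else, the first reaction's zero-point step has -4.5 from the modes above 2,500 cm-1 and +3.2 kcal/mol from all other modes together, the second's -0.2 and +0.8 kcal/mol: the part of the modes above 2,500 cm-1 is the lower in the first reaction, by 4.3 kcal/mol.

For the nitrile with the ketene beside the enamine with formamide, the zero-point step is the lower where a hydrogen is among the atoms whose bonds form or break, as in 67 of 100 pairs of this kind; here every pair of the kind is counted, whichever step leads, and only the two zero-point steps are compared.

In the first reaction one stretch of a bond to hydrogen, a mode above 2,500 cm-1, is there in the two separate molecules and not at the saddle point: that of the bond that breaks; its zero-point energy comes off the barrier; the modes above 2,500 cm-1 put 4.3 kcal/mol between the two zero-point steps, and all other modes together take back 2.4 kcal/mol of it.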